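Reading `C/[CH:5]=[S+:6]/[O-:3].CC(C)(C)[C:8]#[CH:7]>>CC(C)(C)[C:8]1=[CH:7][O:3][S:6][C@@H:5]1C`, the bonds to make are C5-C8 and O3-C7. As drawn, from left to right, this step is a 1,3-dipolar cycloaddition of a sulfine (a thiocarbonyl oxide) to an alkyne. This sulfine has two forms, and this step starts from the one with the larger group on carbon across from the oxygen; its barrier and reaction energy count from that form alone. In the sulfine, C5 carries a methyl group and one hydrogen and is double-bonded to S6. S6 carries the positive formal charge and is singly bonded to O3, which carries the negative one. The alkyne has C7, with one hydrogen, and C8, with a tert-butyl group, joined by a triple bond. That puts O3 on the hydrogen-bearing carbon and C5 on the carbon with the tert-butyl group. C5-S6 drops to a single bond, and C8-C7 ends up as a double bond. The product is a neutral five-membered ring that runs C5, S6, O3, C7, C8 and back to C5, with both formal charges gone. C5 in the product has four different substituents, namely hydrogen, the methyl group, S6 and C8, and the drawing gives it one configuration. All barriers rest on electronic energies from B3LYP-D3(BJ)/def2-SVP; each barrier stands above the separated molecules; nothing was optimised in a solvent model: the gas-phase geometries are kept, and the energy in such a model is computed on them as they are. From the gas phase to a conductor-like polarizable continuum model of toluene this step's barrier goes from 15.1 kcal/mol to 16.9 kcal/mol; that makes a shift of +1.8 kcal/mol. Among the steps counted for the class, 695 in all, the median of the shifts is +1.7 kcal/mol, and +0.9 kcal/mol to +2.3 kcal/mol is the span of eight in ten; this step, itself counted, lies within that span. Should a further step of the class come up, the class's rule gives that step's barrier in the conductor-like model of toluene as the one in the gas phase plus 1.7 kcal/mol, in most cases within 0.8 kcal/mol (so far does the span reach from its median); the margin speaks of the shift alone and leaves open whether the continuum model is right. This step's barrier by the rule is 15.1 kcal/mol plus 1.7 kcal/mol, which is 16.8 kcal/mol, and the calculation in the conductor-like model of toluene has 16.9 kcal/mol, and that leaves 0.1 kcal/mol, inside the margin; with nothing added the gap would be 1.8 kcal/mol.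

How often such an estimate holds was counted on some computed cases of the class; for further cases it may hold less often.

A basis as small as def2-SVP describes oxidised sulfur poorly. With the geometries unchanged, a better level, ωB97M-V/def2-TZVP, gives this step a gas-phase barrier of 25.9 kcal/mol.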